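`CC(C)[N+:3](=[CH2:6])[B-:9](F)(F)[CH2:7]/[CH:8]=[CH:4]/C`

Look at what stays the same in both reactions. You have a boron, B9, carrying two fluorines and bonded to N3, and N3 is doubly bonded to the methylene carbon C6. B9 also holds the chain C7, C8, C4, with a double bond between C8 and C4 and a methyl group on C4. The isopropyl member runs `CC(C)[N+:3](=[CH2:6])[B-:9](F)(F)[CH2:7]/[CH:8]=[CH:4]/C>>CC(C)[N:3]([CH2:6][C@H:4](C)[CH:8]=[CH2:7])[B:9](F)F`, and the 1,3-dioxolan-2-yl member runs `C/[CH:4]=[CH:8]/[CH2:7][B-:9](F)(F)[N+:3](C1OCCO1)=[CH2:6]>>C[C@H:4]([CH2:6][N:3](C1OCCO1)[B:9](F)F)[CH:8]=[CH2:7]`.

What happens to these atoms? C4-C6 forms and C7-B9 breaks. C8-C7 rises to a double bond, C4-C8 drops to a single bond, and N3-C6 drops to a single bond.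

What differs? One group on N3: isopropyl in one reaction, 1,3-dioxolan-2-yl in the other. Where does it sit? Next to the reacting atoms C6 and B9, on the nitrogen bonded to both, the atom that links the carbon taking the new bond to the boron losing C7.

Now you can put the questions. What does this swap do to the barrier? What happens at C7-B9 and at C4-C6? Where does the step end?

You need the convention for the energies: unless something else is named, an energy here is an electronic energy at ωB97M-V/def2-TZVP on geometries from B3LYP-D3(BJ)/def2-SVP in the gas phase and a barrier is counted from the reactant at its lowest located minimum. Take the barrier. In the calculation, from the isopropyl member to the 1,3-dioxolan-2-yl member the barrier in electronic energy above the reactant at its lowest located minimum at ωB97M-V/def2-TZVP//B3LYP-D3(BJ)/def2-SVP in the gas phase goes down by 4.6 kcal/mol, from 18.7 kcal/mol to 14.1 kcal/mol.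

Now look at each transition state. In the isopropyl member the reacting atoms form a ring of six atoms, a boat. In the 1,3-dioxolan-2-yl member they form a ring of six atoms, a boat.

For the bonds, you need the terms: bond orders are Wiberg bond orders in the IAO basis and charges are IAO charges, at B3LYP-D3(BJ)/def2-SVP. Turn to C7-B9, the bond at boron, with B9 directly on N3. How far has it come? The optimised structures show that the share of its change in bond order that C7-B9 has made at the transition state of the 1,3-dioxolan-2-yl member, 39%, is smaller than that at the transition state of the isopropyl member, 45%. What about C4-C6, and the charges on the reacting atoms? Here you find that the two members are about the same in the share of its change in bond order that C4-C6 has made, the charge on C4, the charge on C7, the charge on B9 and the charge on C6, all at the transition state.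

Inside the isopropyl member, how do the two bonds stand against each other? At the transition state of the isopropyl member, C7-B9 and C4-C6 are about equally far along. Where does the saddle point stand on the path? In both cases the answer is one word in the calculation: the transition state is central in both members.

Where does the step end? The computed energies say that the reaction energy in electronic energy between the reactant and the product, each at its lowest located minimum at ωB97M-V/def2-TZVP//B3LYP-D3(BJ)/def2-SVP in the gas phase for the isopropyl member, -23.0 kcal/mol, is higher than that for the 1,3-dioxolan-2-yl member, -28.7 kcal/mol.

And how do the barriers look with the method that produced the geometries? Here the calculation finds that the barrier in electronic energy above the reactant at its lowest located minimum at B3LYP-D3(BJ)/def2-SVP in the gas phase for the 1,3-dioxolan-2-yl member, 10.1 kcal/mol, is lower than that for the isopropyl member, 14.1 kcal/mol.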